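`C[Si](C)(C)C[CH2:7][C:6]Cl`

Chlorine sits on C6 and a trimethylsilylmethyl group sits on C7 in the step `C[Si](C)(C)C[CH2:7][C:6]Cl>>C[Si](C)(C)C/[CH:7]=[CH:6]/Cl`. As drawn, from left to right, this step is a 1,2-shift of hydrogen in a singlet carbene. The reactant, `C[Si](C)(C)C[CH2:7][C:6]Cl`, is a chlorocarbene: C6 is the carbene carbon, with two bonds as drawn, one to chlorine and one to C7. C7 is a methylene carbon that bears H7 and a second hydrogen. Its fourth bond goes to the methylene carbon of the trimethylsilylmethyl group, which places silicon two bonds from C7. The product, `C[Si](C)(C)C/[CH:7]=[CH:6]/Cl`, is a chloroalkene. On the product side H7-C6 is the new bond and H7-C7 is gone: H7 passes from C7 to C6. The C7-C6 bond rises to a double bond. C6 and C7 each carry one hydrogen in the product, and as drawn the chlorine and the trimethylsilylmethyl group stand on opposite sides of the double bond. Reaction energies are differences between the reactant and the product, each at its lowest located minimum; all energies are electronic energies in the gas phase; the geometries come from B3LYP-D3(BJ)/def2-SVP and stay the same at both levels. This step's reaction energy reads -62.1 kcal/mol at M06-2X/def2-TZVP and -59.6 kcal/mol at ωB97M-V/def2-TZVP: the reaction energy shifts by +2.5 kcal/mol. In this class, with 117 steps counted, the shift has a median of +2.5 kcal/mol, eight of ten from +1.8 kcal/mol to +3.1 kcal/mol; among those counted, this step lies inside that span. Given a further step of the class, the estimate of the reaction energy at ωB97M-V/def2-TZVP is the value at M06-2X/def2-TZVP plus 2.5 kcal/mol, usually to within 0.7 kcal/mol (how far the span above reaches from its median); the margin is on the shift between the two levels alone, not on how accurate either level is. Worked on this step, -62.1 kcal/mol plus 2.5 kcal/mol makes -59.6 kcal/mol: the value at ωB97M-V/def2-TZVP, to the tenth.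

How often such an estimate holds was counted on some computed cases of the class; for further cases it may hold less often.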